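Start from the drawing and the groups that sit on the reacting atoms: `C/[N+:4]([CH2-:9])=[CH:2]/C#N.CS(=O)(=O)/[CH:8]=[CH:5]/C>>CS(=O)(=O)[C@@H:8]1[C@@H:2](C#N)[N:4](C)[CH2:9][C@H:5]1C`. As drawn, from left to right, this step is a 1,3-dipolar cycloaddition of an azomethine ylide to an alkene.

In the ylide, N4 carries a methyl group and the formal positive charge. It is joined by a single bond to C9, a methylene end that holds two hydrogens and the formal negative charge, and by a double bond to C2. C2 holds one hydrogen and the cyano group. The two ends of the ylide therefore differ: one is a plain methylene carbon, the other bears a cyano group.

In the other molecule, the alkene carbons C8 and C5 each hold one hydrogen. C8 carries the methylsulfonyl group, attached through its sulfur, and C5 carries a methyl group. The double bond is drawn trans, with these two groups on opposite sides of it.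

Two bonds form, and the labels pair the ends. C2-C8 joins the cyano-bearing carbon of the ylide to the sulfonyl-bearing carbon of the alkene. C9-C5 joins the methylene end to the methyl-bearing carbon. C8-C5 drops to a single bond. The carbon-nitrogen double bond of the ylide is absent from the product, and so are both formal charges.

The product is a neutral five-membered ring of one nitrogen and four carbons, with N4 between C2 and C9, and with three stereocentres, at C2, C8 and C5. The transition state of this step has the endo shape.

Both barriers are electronic energies in the gas phase, counted from the complex of the two partners, on geometries from B3LYP-D3(BJ)/def2-SVP. Counted from the separated molecules this step's barrier at B3LYP-D3(BJ)/def2-SVP is negative, -12.3 kcal/mol: the two first bind to a complex 16.9 kcal/mol below them, and the saddle point still lies below where they started; so the barriers here count from that complex. Keep basis-set superposition in mind: with a double-zeta basis, partners that sit close use each other's basis functions, so the complex and the saddle point both come out a few kcal/mol too low relative to the separated molecules. The barrier of this step: 4.6 kcal/mol at B3LYP-D3(BJ)/def2-SVP; 6.1 kcal/mol at B3LYP-D3(BJ)/def2-TZVP; the move, +1.5 kcal/mol. Its class, 308 steps computed alike, has a median of +1.4 kcal/mol for that change, with eight of ten from +0.8 kcal/mol to +1.9 kcal/mol: this step lies inside that span. Add the class's median to a barrier at B3LYP-D3(BJ)/def2-SVP: in eight of ten or more of these steps the sum lay within 0.6 kcal/mol of the barrier at B3LYP-D3(BJ)/def2-TZVP; on a next step of the class allow for as much. For this step the sum is 6.0 kcal/mol and the barrier at B3LYP-D3(BJ)/def2-TZVP 6.1 kcal/mol: 0.1 kcal/mol apart, within the allowance; with nothing added the two barriers lie 1.5 kcal/mol apart; this step is itself among the 308 steps counted.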